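Bond bookkeeping for `[H]/N=[CH:7]/[C:4](=C)[CH2:1][NH2:9]>>[NH:9]=[CH2:1].C=[C:4]=[C:7]=N.[H][H]`. Three bonds break: C7-H7, C1-C4 and N9-H9. One bond forms: H9-H7, which is the hydrogen molecule `[H][H]`. Around that, C1-N9 rises to a double bond and C4-C7 rises to a double bond.

Where the atoms sit in `[H]/N=[CH:7]/[C:4](=C)[CH2:1][NH2:9]`: C4 is the central carbon. It carries a terminal methylene group by a double bond, the imine carbon C7, and the methylene carbon C1. C7 holds H7 and is doubly bonded to its own nitrogen. C1 holds the amine nitrogen N9, and H9 is one of the hydrogens on N9. When C1-C4 breaks, C1 and N9 leave as `C=N`. The remaining chain, with C7-H7 lost, is the cumulene `C=C=C=N`. So one molecule turns into three fragments in the same step.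

At the saddle point the reacting atoms form a ring of six: H7, C7, C4, C1, N9, H9.

The saddle point and the minima on both sides of it were optimised at B3LYP-D3(BJ)/def2-SVP; every other level named below is a single point on those structures.

Questions to keep open while reading on. How high is the barrier for a step that takes three bonds apart and makes one? How does that number move when the level changes? What do the three fragments cost relative to the starting molecule?

Convention for my later self: unless something else is named, an energy here is an electronic energy at B3LYP-D3(BJ)/def2-SVP in the gas phase, and a barrier is counted from the minimum at the reactant end of the path.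

For the barrier, the barrier in electronic energy above the minimum at the reactant end of the path in the gas phase, always with the saddle point and the minima on both sides as optimised at B3LYP-D3(BJ)/def2-SVP, comes to 104.3 kcal/mol at B3LYP-D3(BJ)/def2-SVP, 105.1 kcal/mol at B3LYP/def2-SVP and 114.2 kcal/mol at M06-2X/def2-TZVP.

Reaction energies next, in the same order of levels. At the geometry's own level the fragments come out with a reaction energy of 68.1 kcal/mol in electronic energy between the minima at the two ends of the path at B3LYP-D3(BJ)/def2-SVP in the gas phase. The first single point returns a reaction energy of 64.9 kcal/mol in electronic energy between the minima at the two ends of the path at B3LYP/def2-SVP//B3LYP-D3(BJ)/def2-SVP in the gas phase. The second single point has a reaction energy of 71.7 kcal/mol in electronic energy between the minima at the two ends of the path at M06-2X/def2-TZVP//B3LYP-D3(BJ)/def2-SVP in the gas phase.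

Now the shifts in the barrier against the geometry's own level. Set against B3LYP-D3(BJ)/def2-SVP, B3LYP/def2-SVP//B3LYP-D3(BJ)/def2-SVP moves the barrier, counted from the minimum at the reactant end of the path, by 0.7 kcal/mol, which counts as about the same, both in electronic energy in the gas phase. Set against B3LYP-D3(BJ)/def2-SVP, M06-2X/def2-TZVP//B3LYP-D3(BJ)/def2-SVP raises the barrier, counted from the minimum at the reactant end of the path, by 9.9 kcal/mol, both in electronic energy in the gas phase.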